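`Cl[B:5](Cl)[CH2:4]/[CH:1]=[CH:7]/c1ccco1`

Reading the drawing: B5 carries two chlorines and sits on C4, a methylene end. C4 is joined to C1, C1 is double-bonded to C7, and C7 carries a furan ring. The step as drawn: `Cl[B:5](Cl)[CH2:4]/[CH:1]=[CH:7]/c1ccco1>>Cl[B:5](Cl)[C@@H:7](c1ccco1)[CH:1]=[CH2:4]`. B5-C7 forms and B5-C4 breaks. C1-C7 drops to a single bond and C4-C1 rises to a double bond. The step drawn here, read from left to right, is a 1,3-borotropic shift of an allylboron compound.

The forecaster pictured a bridged transition state with B5 shared among C4, C1 and C7. It reasoned that the two chlorines would make boron strongly electron-poor and ease the shift. It reasoned that the furan ring would also spread the partial positive charge at C7. Both effects should pull the barrier down. The forecaster judged that the product would give up the conjugation between the furan ring and the alkene. It thought that a terminal alkene and boron on a secondary carbon would also cost energy. Both losses should place the product uphill of the reactant.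

For the energies below: barriers are counted from the reactant at its lowest located minimum; unless something else is named they are given in electronic energy, in the gas phase, at ωB97M-V/def2-TZVP//B3LYP-D3(BJ)/def2-SVP. Start with the bare climb. The calculation gives a 23.8 kcal/mol barrier in electronic energy above the reactant at its lowest located minimum at ωB97M-V/def2-TZVP//B3LYP-D3(BJ)/def2-SVP in the gas phase. The blind forecast of 14.0 kcal/mol for the barrier in electronic energy above the reactant at its lowest located minimum at ωB97M-V/def2-TZVP//B3LYP-D3(BJ)/def2-SVP in the gas phase lies 9.8 kcal/mol under the calculated value.

Zero-point energy is the vibrational energy a molecule keeps even at its lowest vibrational level. With that term included, the saddle point carries a 23.3 kcal/mol barrier in electronic energy with zero-point energy above the reactant at its lowest located minimum at ωB97M-V/def2-TZVP//B3LYP-D3(BJ)/def2-SVP in the gas phase. Going from electronic energy to electronic energy with zero-point energy at B3LYP-D3(BJ)/def2-SVP in the gas phase moves the barrier, counted from the reactant at its lowest located minimum, by 0.5 kcal/mol, which counts as about the same. Enthalpy comes next, with a 22.8 kcal/mol barrier in enthalpy above the reactant at its lowest located minimum at ωB97M-V/def2-TZVP//B3LYP-D3(BJ)/def2-SVP in the gas phase. Going from electronic energy to enthalpy at B3LYP-D3(BJ)/def2-SVP in the gas phase moves the barrier, counted from the reactant at its lowest located minimum, by 1.0 kcal/mol, which counts as about the same. Free energy in the harmonic treatment brings a 25.1 kcal/mol barrier in free energy (harmonic, 1 atm) above the reactant at its lowest located minimum at ωB97M-V/def2-TZVP//B3LYP-D3(BJ)/def2-SVP in the gas phase. Going from electronic energy to free energy (harmonic, 1 atm) at B3LYP-D3(BJ)/def2-SVP in the gas phase raises the barrier, counted from the reactant at its lowest located minimum, by 1.3 kcal/mol. Treating the low modes after Grimme gives a 24.3 kcal/mol barrier in free energy (low modes after Grimme, 1 atm) above the reactant at its lowest located minimum at ωB97M-V/def2-TZVP//B3LYP-D3(BJ)/def2-SVP in the gas phase. Going from electronic energy to free energy (low modes after Grimme, 1 atm) at B3LYP-D3(BJ)/def2-SVP in the gas phase moves the barrier, counted from the reactant at its lowest located minimum, by 0.5 kcal/mol, which counts as about the same.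

The other standard state has its own entries. The harmonic treatment there carries a 25.1 kcal/mol barrier in free energy (harmonic, 1 M) above the reactant at its lowest located minimum at ωB97M-V/def2-TZVP//B3LYP-D3(BJ)/def2-SVP in the gas phase. The Grimme treatment there carries a 24.3 kcal/mol barrier in free energy (low modes after Grimme, 1 M) above the reactant at its lowest located minimum at ωB97M-V/def2-TZVP//B3LYP-D3(BJ)/def2-SVP in the gas phase.

Now the zero of the count. Counted from the end of the path itself, the climb comes out as a 23.8 kcal/mol barrier in electronic energy above the minimum at the reactant end of the path at ωB97M-V/def2-TZVP//B3LYP-D3(BJ)/def2-SVP in the gas phase.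

Where the step leads comes last. The path closes on a reaction energy in electronic energy between the minima at the two ends of the path at ωB97M-V/def2-TZVP//B3LYP-D3(BJ)/def2-SVP in the gas phase that comes to 6.5 kcal/mol. The separate molecules show a reaction energy in electronic energy between the separate, relaxed molecules of the two sides at ωB97M-V/def2-TZVP//B3LYP-D3(BJ)/def2-SVP in the gas phase that comes to 6.5 kcal/mol. The method of the geometries has a reaction energy in electronic energy between the minima at the two ends of the path at B3LYP-D3(BJ)/def2-SVP in the gas phase that comes to 8.9 kcal/mol. On the reaction energy, the blind forecast of 5.0 kcal/mol for the reaction energy in electronic energy between the separate, relaxed molecules of the two sides at ωB97M-V/def2-TZVP//B3LYP-D3(BJ)/def2-SVP in the gas phase lies 1.5 kcal/mol under the calculated value and counts as a hit.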